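A: In `CCC[C:8]1=[CH:9][O:3][C:6]1(C)C>>CCC[C:8]([CH:9]=[O:3])=[C:6](C)C` one bond has to break, O3-C6, and no new bond joins atoms that were apart.

B: What happens to the other bonds of the ring?

A: O3-C9 rises to a double bond, C8-C6 rises to a double bond, and C9-C8 drops to a single bond. The reactant holds a four-membered ring, and the product holds none.

B: What do the ring atoms carry?

A: C6 carries two methyl groups, C8 carries the propyl chain, and C9 carries one hydrogen. The product is an aldehyde with C9 as its carbonyl carbon.

A: The step drawn here, read from left to right, is a four-electron ring opening of a 2H-oxete.

B: How high is the climb from the reactant to the saddle point? Does it stay one number when the kind of energy changes? And what happens when the level changes on the same geometries?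

A: One saddle point can carry several correct numbers, and each needs its convention. The level is ωB97M-V/def2-TZVP//B3LYP-D3(BJ)/def2-SVP in the gas phase and the energies are given in electronic energy, unless something else is named; a barrier is counted from the reactant at its lowest located minimum. On that convention the step has a barrier of 29.6 kcal/mol at ωB97M-V/def2-TZVP//B3LYP-D3(BJ)/def2-SVP in the gas phase, in electronic energy, above the reactant at its lowest located minimum.

B: That is the bare electronic energy. What comes with the vibrations?

A: Zero-point energy is the vibrational energy that a molecule keeps even in its lowest state. With that term the step has a barrier of 27.7 kcal/mol at ωB97M-V/def2-TZVP//B3LYP-D3(BJ)/def2-SVP in the gas phase, in electronic energy with zero-point energy, above the reactant at its lowest located minimum.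

B: And with enthalpy?

A: The step then has a barrier of 27.8 kcal/mol at ωB97M-V/def2-TZVP//B3LYP-D3(BJ)/def2-SVP in the gas phase, in enthalpy, above the reactant at its lowest located minimum.

B: Free energy?

A: Here the step has a barrier of 27.2 kcal/mol at ωB97M-V/def2-TZVP//B3LYP-D3(BJ)/def2-SVP in the gas phase, in free energy (harmonic, 1 atm), above the reactant at its lowest located minimum. On the other standard state the step has a barrier of 27.2 kcal/mol at ωB97M-V/def2-TZVP//B3LYP-D3(BJ)/def2-SVP in the gas phase, in free energy (harmonic, 1 M), above the reactant at its lowest located minimum.

B: And the low modes?

A: Their separate treatment gives a barrier of 27.4 kcal/mol at ωB97M-V/def2-TZVP//B3LYP-D3(BJ)/def2-SVP in the gas phase, in free energy (low modes after Grimme, 1 atm), above the reactant at its lowest located minimum. On the other standard state, that treatment gives a barrier of 27.4 kcal/mol at ωB97M-V/def2-TZVP//B3LYP-D3(BJ)/def2-SVP in the gas phase, in free energy (low modes after Grimme, 1 M), above the reactant at its lowest located minimum.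

B: Now hold the geometries and change the level. What comes out?

A: One set of structures, the saddle point and the minima on both sides as optimised at B3LYP-D3(BJ)/def2-SVP, gives a barrier in electronic energy above the reactant at its lowest located minimum in the gas phase of 25.9 kcal/mol at B3LYP-D3(BJ)/def2-SVP, 31.9 kcal/mol at M06-2X/6-311+G(d,p), 33.4 kcal/mol at M06-2X/6-31G(d), 29.2 kcal/mol at ωB97X-D/6-311+G(d,p) and 29.6 kcal/mol at ωB97M-V/def2-TZVP.

B: How far does each one stand from the level of the geometries?

A: Taking them in turn, from B3LYP-D3(BJ)/def2-SVP to M06-2X/6-311+G(d,p)//B3LYP-D3(BJ)/def2-SVP the barrier, counted from the reactant at its lowest located minimum, rises by 6.0 kcal/mol; both barriers are in electronic energy in the gas phase. Next, from B3LYP-D3(BJ)/def2-SVP to M06-2X/6-31G(d)//B3LYP-D3(BJ)/def2-SVP the barrier, counted from the reactant at its lowest located minimum, rises by 7.5 kcal/mol; both barriers are in electronic energy in the gas phase. Last, from B3LYP-D3(BJ)/def2-SVP to ωB97X-D/6-311+G(d,p)//B3LYP-D3(BJ)/def2-SVP the barrier, counted from the reactant at its lowest located minimum, rises by 3.3 kcal/mol; both barriers are in electronic energy in the gas phase.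

B: Where does the step lead?

A: The step has a reaction energy of -17.8 kcal/mol at ωB97M-V/def2-TZVP//B3LYP-D3(BJ)/def2-SVP in the gas phase, in electronic energy, between the minima at the two ends of the path. The geometry level shows a reaction energy of -22.3 kcal/mol at B3LYP-D3(BJ)/def2-SVP in the gas phase, in electronic energy, between the minima at the two ends of the path.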